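`Clc1ccccc1[C:3]([CH:5]=[C:7]=[O:1])=[O:6].C[C:2]#[CH:10]`

The bonds to make are O6-C2 and C7-C10, in the reaction as drawn: `Clc1ccccc1[C:3]([CH:5]=[C:7]=[O:1])=[O:6].C[C:2]#[CH:10]>>C[c:2]1[o:6][c:3](-c2ccccc2Cl)[cH:5][c:7](=[O:1])[cH:10]1`. O6 is the ketone oxygen on C3, and C7 is the ketene carbon that carries O1. C2 is the alkyne carbon with the methyl group, and C10 is the alkyne carbon with the hydrogen. As drawn, no bond has to break outright. Along the new ring, C3-C5 rises to a double bond, O6-C3 drops to a single bond, C5-C7 drops to a single bond and C2-C10 drops from a triple to a double bond. The product holds a new six-membered ring. As drawn, from left to right, this step is a [4+2] cycloaddition of an alpha-oxoketene with an alkyne to a 4H-pyran-4-one.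

How high is the barrier to this step? And when a chemist quotes that barrier, which number is meant: which kind of energy, counted from where?

Energies are given in electronic energy at ωB97M-V/def2-TZVP//B3LYP-D3(BJ)/def2-SVP in the gas phase, unless something else is named, and a barrier is counted from the separated molecules. The bare count comes at the start of the ladder: the step has a barrier in electronic energy above the separated molecules at ωB97M-V/def2-TZVP//B3LYP-D3(BJ)/def2-SVP in the gas phase that comes to 19.8 kcal/mol. What happens to the number when the vibrations enter? Next comes a barrier in electronic energy with zero-point energy above the separated molecules at ωB97M-V/def2-TZVP//B3LYP-D3(BJ)/def2-SVP in the gas phase that comes to 20.7 kcal/mol. The enthalpy rung shows a barrier in enthalpy above the separated molecules at ωB97M-V/def2-TZVP//B3LYP-D3(BJ)/def2-SVP in the gas phase that comes to 20.1 kcal/mol. For free energy the step has a barrier in free energy (harmonic, 1 atm) above the separated molecules at ωB97M-V/def2-TZVP//B3LYP-D3(BJ)/def2-SVP in the gas phase that comes to 31.9 kcal/mol. Going from electronic energy to free energy (harmonic, 1 atm) at B3LYP-D3(BJ)/def2-SVP in the gas phase raises the barrier, counted from the separated molecules, by 12.1 kcal/mol.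

The treatment of low modes after Grimme gives each vibration an entropy between that of a harmonic oscillator and that of a free rotor, closer to the rotor the softer the vibration, and it leaves zero-point energy and enthalpy harmonic. With that treatment the step has a barrier in free energy (low modes after Grimme, 1 atm) above the separated molecules at ωB97M-V/def2-TZVP//B3LYP-D3(BJ)/def2-SVP in the gas phase that comes to 32.6 kcal/mol. A change of standard state brings a barrier in free energy (harmonic, 1 M) above the separated molecules at ωB97M-V/def2-TZVP//B3LYP-D3(BJ)/def2-SVP in the gas phase that comes to 30.0 kcal/mol. With both changes in place, the step shows a barrier in free energy (low modes after Grimme, 1 M) above the separated molecules at ωB97M-V/def2-TZVP//B3LYP-D3(BJ)/def2-SVP in the gas phase that comes to 30.7 kcal/mol.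

From where is the barrier counted? A second starting point gives the step a barrier in electronic energy above the complex of the two partners at ωB97M-V/def2-TZVP//B3LYP-D3(BJ)/def2-SVP in the gas phase that comes to 24.7 kcal/mol. The free-energy count from the same complex gives a barrier in free energy (harmonic, 1 atm) above the complex of the two partners at ωB97M-V/def2-TZVP//B3LYP-D3(BJ)/def2-SVP in the gas phase that comes to 27.2 kcal/mol. How far apart do the two zeros lie? Counted from the complex of the two partners the barrier in electronic energy at B3LYP-D3(BJ)/def2-SVP in the gas phase is 7.0 kcal/mol higher than counted from the separated molecules. Keep basis-set superposition in mind: with a double-zeta basis, partners that sit close use each other's basis functions, so the complex and the saddle point both come out a few kcal/mol too low relative to the separated molecules.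

Where does the step lead? The path has a reaction energy of -56.3 kcal/mol in electronic energy between the minima at the two ends of the path at B3LYP-D3(BJ)/def2-SVP in the gas phase. The same path has a reaction energy of -52.7 kcal/mol in electronic energy between the minima at the two ends of the path at ωB97M-V/def2-TZVP//B3LYP-D3(BJ)/def2-SVP in the gas phase.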